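`N[c:1]1[n:5][cH:3][n:2](O)[n:9]1`

One bond has to break: N2-C3, the link between the hydroxyl-bearing ring nitrogen and the ring carbon that carries a hydrogen. No new bond is made. The reactant `N[c:1]1[n:5][cH:3][n:2](O)[n:9]1` is a five-membered ring of two carbons and three nitrogens, with an amino group on C1 and a hydroxyl group on N2. Once N2-C3 breaks, the ring is open and the atoms stand in a chain, `N[C:1](=[N+:5]=[CH-:3])/[N:9]=[N:2]/O`. In the drawn product C3 is a terminal carbon with a formal negative charge, doubly bonded to N5, which bears the formal positive charge and is in turn doubly bonded to C1. On the other side of C1, N9 is drawn with a single bond to C1 and a double bond to N2, which keeps its hydroxyl group. A neutral ring thus gives an open chain with separated formal charges, written in full as `N[c:1]1[n:5][cH:3][n:2](O)[n:9]1>>N[C:1](=[N+:5]=[CH-:3])/[N:9]=[N:2]/O`.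

The saddle point and the minima on both sides of it were optimised at B3LYP-D3(BJ)/def2-SVP in the gas phase; each further level enters as a single point on these structures. How high is the barrier for opening the ring, and how does the number differ from level to level? For the energies one convention applies: unless something else is named, an energy here is an electronic energy at B3LYP-D3(BJ)/def2-SVP in the gas phase, and a barrier is counted from the minimum at the reactant end of the path.

The shifts come before the barriers themselves, beginning with the level that keeps the basis set of the optimisation. In electronic energy in the gas phase, the change from B3LYP-D3(BJ)/def2-SVP to B3LYP/def2-SVP//B3LYP-D3(BJ)/def2-SVP moves the barrier, counted from the minimum at the reactant end of the path, by 0.1 kcal/mol, which counts as about the same. Next comes the level with another functional and another basis set. In electronic energy in the gas phase, the change from B3LYP-D3(BJ)/def2-SVP to ωB97M-V/def2-TZVP//B3LYP-D3(BJ)/def2-SVP raises the barrier, counted from the minimum at the reactant end of the path, by 7.3 kcal/mol.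

Now the barriers, in the same order of levels. For the ring opening the calculation finds a 63.3 kcal/mol barrier in electronic energy above the minimum at the reactant end of the path at B3LYP-D3(BJ)/def2-SVP in the gas phase. The single point that keeps the basis set yields a 63.5 kcal/mol barrier in electronic energy above the minimum at the reactant end of the path at B3LYP/def2-SVP//B3LYP-D3(BJ)/def2-SVP in the gas phase. The remaining single point yields a 70.6 kcal/mol barrier in electronic energy above the minimum at the reactant end of the path at ωB97M-V/def2-TZVP//B3LYP-D3(BJ)/def2-SVP in the gas phase.

What does the open chain cost relative to the ring? The two minima are separated by a reaction energy of 61.4 kcal/mol in electronic energy between the minima at the two ends of the path at B3LYP-D3(BJ)/def2-SVP in the gas phase. The second level in the order has a reaction energy of 61.0 kcal/mol in electronic energy between the minima at the two ends of the path at B3LYP/def2-SVP//B3LYP-D3(BJ)/def2-SVP in the gas phase. The third has a reaction energy of 68.8 kcal/mol in electronic energy between the minima at the two ends of the path at ωB97M-V/def2-TZVP//B3LYP-D3(BJ)/def2-SVP in the gas phase.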